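Question: how high is the barrier for the loss of acetic acid from `C[C:1](=[O:2])[O:5][C@H:6]([CH3:9])C(=O)N(C)C`, and how does the number depend on the level at which the energy is evaluated?

At the saddle point the reacting atoms form a ring of six atoms: C1, O2, H9, C9, C6 and O5. The ring can be read off the labelled reactant `CN(C)C(=O)[C@H:6]([O:5][C:1](C)=[O:2])[CH3:9]`. C6 carries the acetate group through O5, and O5 is bonded to C1, whose carbonyl oxygen is O2. The neighbour of C6 is the methyl carbon C9, and H9 is one of its hydrogen atoms. In this arrangement, described as s-cis, the carbonyl oxygen O2 meets H9. H9-O2 forms, H9-C9 breaks and C6-O5 breaks. C9-C6 rises to a double bond, O5-C1 rises to a double bond, and C1-O2 drops to a single bond. The products are acetic acid `CC(=O)O` and the acrylamide `C=CC(=O)N(C)C`, so two bonds break, one bond forms, and one molecule becomes two.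

The saddle point and the minima on both sides were optimised at B3LYP-D3(BJ)/def2-SVP, and each of the two further levels is a single point on those geometries. What does the climb to the ring cost, what does the whole step cost, and what does each further level make of both numbers?

A convention comes before any number: energies are given in electronic energy at B3LYP-D3(BJ)/def2-SVP in the gas phase, unless something else is named, and a barrier is counted from the reactant at its lowest located minimum. For the climb, the geometry's own level has a barrier of 45.7 kcal/mol in electronic energy above the reactant at its lowest located minimum at B3LYP-D3(BJ)/def2-SVP in the gas phase. For the whole step the same level has a reaction energy in electronic energy between the separate, relaxed molecules of the two sides at B3LYP-D3(BJ)/def2-SVP in the gas phase that comes to 21.1 kcal/mol.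

Now the next level by name. The single points there yield a barrier of 57.0 kcal/mol in electronic energy above the reactant at its lowest located minimum at M06-2X/6-31G(d)//B3LYP-D3(BJ)/def2-SVP in the gas phase. As for the shift, going from B3LYP-D3(BJ)/def2-SVP to M06-2X/6-31G(d)//B3LYP-D3(BJ)/def2-SVP, in electronic energy in the gas phase, raises the barrier, counted from the reactant at its lowest located minimum, by 11.2 kcal/mol. The step as a whole is described there by a reaction energy in electronic energy between the separate, relaxed molecules of the two sides at M06-2X/6-31G(d)//B3LYP-D3(BJ)/def2-SVP in the gas phase that comes to 26.7 kcal/mol.

The third level remains. Its single points yield a barrier of 51.8 kcal/mol in electronic energy above the reactant at its lowest located minimum at ωB97X-D/def2-TZVP//B3LYP-D3(BJ)/def2-SVP in the gas phase, and the step has a reaction energy in electronic energy between the separate, relaxed molecules of the two sides at ωB97X-D/def2-TZVP//B3LYP-D3(BJ)/def2-SVP in the gas phase that comes to 18.5 kcal/mol. Against the level of the geometry, going from B3LYP-D3(BJ)/def2-SVP to ωB97X-D/def2-TZVP//B3LYP-D3(BJ)/def2-SVP, in electronic energy in the gas phase, raises the barrier, counted from the reactant at its lowest located minimum, by 6.0 kcal/mol.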